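Question: for the ring closure of `C[Si](C)(C)C[C:7](/[CH:5]=[CH:8]\[CH:2]=[CH2:3])=[CH2:9]` to `C[Si](C)(C)C[C:7]1=[CH:5][CH:8]=[CH:2][CH2:3][CH2:9]1`, what does the barrier amount to, and how does the number depend on where the count starts and on the level of theory?

One bond has to be made: C3-C9 forms, joining the two methylene ends of the open chain. No bond is broken outright. The three double bonds of the reactant each give way: C3-C2 drops to a single bond, C8-C5 drops to a single bond, and C7-C9 drops to a single bond. Between them, C2-C8 rises to a double bond and C5-C7 rises to a double bond. The product as drawn is a six-membered ring with two double bonds, and the trimethylsilylmethyl group stays on C7 throughout, untouched by any of these changes.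

How high is the saddle point of this step? From which minimum is the height counted? What do other levels give on the same geometries?

A convention comes before any value: energies are given in electronic energy at ωB97M-V/def2-TZVP//B3LYP-D3(BJ)/def2-SVP in the gas phase, unless something else is named, and a barrier is counted from the reactant at its lowest located minimum.

Under that convention the ring closure has a barrier in electronic energy above the reactant at its lowest located minimum at ωB97M-V/def2-TZVP//B3LYP-D3(BJ)/def2-SVP in the gas phase that comes to 27.0 kcal/mol.

The starting point of the count is the next thing to vary. The path that leads back from the saddle point ends in a minimum of its own on the reactant side, and from there the same saddle point stands at a barrier in electronic energy above the minimum at the reactant end of the path at ωB97M-V/def2-TZVP//B3LYP-D3(BJ)/def2-SVP in the gas phase that comes to 22.7 kcal/mol.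

Now the level of theory, with the geometries kept as they are. Side by side, on the geometries optimised at B3LYP-D3(BJ)/def2-SVP, the saddle point's and those of the minima on both sides, the barrier in electronic energy above the reactant at its lowest located minimum in the gas phase comes to 23.4 kcal/mol at B3LYP-D3(BJ)/def2-SVP, 27.0 kcal/mol at M06-2X/def2-TZVP, 22.3 kcal/mol at PBE0-D3(BJ)/def2-SVP, 26.7 kcal/mol at ωB97X-D/6-311+G(d,p) and 27.0 kcal/mol at ωB97M-V/def2-TZVP.

Each of these can also be stated as a shift against the level of the geometry itself. For the first of them, going from B3LYP-D3(BJ)/def2-SVP to M06-2X/def2-TZVP//B3LYP-D3(BJ)/def2-SVP, in electronic energy in the gas phase, raises the barrier, counted from the reactant at its lowest located minimum, by 3.6 kcal/mol. Next, going from B3LYP-D3(BJ)/def2-SVP to ωB97X-D/6-311+G(d,p)//B3LYP-D3(BJ)/def2-SVP, in electronic energy in the gas phase, raises the barrier, counted from the reactant at its lowest located minimum, by 3.2 kcal/mol. Finally, going from B3LYP-D3(BJ)/def2-SVP to PBE0-D3(BJ)/def2-SVP//B3LYP-D3(BJ)/def2-SVP, in electronic energy in the gas phase, lowers the barrier, counted from the reactant at its lowest located minimum, by 1.2 kcal/mol.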